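`[CoH:4]<-1(<-[C-:1]#[O+])(<-[CH:3](=[CH2:5]1)c1oc(-c2cncc(OC[C@H]3N[C@@H]4C[C@@H]4C3)c2)nn1)(<-[P:6](C)(C)C)<-[C-]#[O+]`

The organic partner is a vinyl group bound side-on to Co4 through C3 and C5, with C3 carrying an oxadiazole ring whose other carbon holds a pyridine, and that pyridine carries an ether link to a pyrrolidine fused to a cyclopropane.

`[CoH:4]<-1(<-[C-:1]#[O+])(<-[CH:3](=[CH2:5]1)c1oc(-c2cncc(OC[C@H]3N[C@@H]4C[C@@H]4C3)c2)nn1)(<-[P:6](C)(C)C)<-[C-]#[O+]>>[Co:4](<-[C-:1]#[O+])(<-[P:6](C)(C)C)([CH2:5][CH2:3]c1oc(-c2cncc(c2)OC[C@@H]2C[C@@H]3[C@@H](C3)N2)nn1)<-[C-]#[O+]`

The step is a hydride shift from cobalt to the inner carbon of a bound alkene. H4 sits on Co4 as well, and the ligands of Co4 at the start include trimethylphosphine and two carbon monoxide ligands. Behind the structures and energies stands the neural network potential OrbMol v2; OrbMol v2 approximates ωB97M-V/def2-TZVPD, and a small network taught at that level on similar steps corrected geometries and energies alike. On Co4, P6 starts beside H4, and at the end it still stands beside H4.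

The forecaster had the drawing, the kind of step, the method and a note on the starting form, and no number. The forecaster reasoned that the trimethylphosphine, a strong donor next to H4, made the hydride electron-rich and ready to migrate, while the carbon monoxides drew density off the metal and kept its hold on the alkene moderate. It judged that the electron-poor heteroaryl ring on C3 tightened the starting hold, adding a little to the cost, yet it mistakenly took the ring to make C3 a reasonable acceptor for H4, though a more crowded one; such a ring in fact makes the far carbon, C5, the electrophilic end. It reasoned that the alkene had to turn into line with the metal-hydrogen bond during the climb, which pushed the barrier above that of a well-aligned complex while leaving the step easy. It expected the end to lie a little uphill, with the lost side-on hold and the electron-deficient metal only partly repaid by a strong carbon-hydrogen bond and probably an agostic contact. It also expected a tight saddle point, with H4 still held near the metal and its new bond to C3 long but clearly forming.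

Gas-phase electronic energy is meant, measured from the first minimum. The calculation gives a barrier that comes to 13.8 kcal/mol. The barrier rests on one starting conformer. The second minimum sits 8.3 kcal/mol above the first, and the end minimum faces an activation barrier of 5.5 kcal/mol for the way back.

Now the geometry. C3-H4 forms, and Co4-H4 and Co4-C3 pass into an agostic contact. C3-H4 runs from 1.52 Å in the transition state to 1.17 Å at the end. Co4-H4 runs from 1.47 Å through 1.52 Å at the saddle to 1.75 Å. Co4-C3 is 2.04 Å at the start, 2.07 Å in the transition state and 2.21 Å at the end. At the end H4 and C3 are held by Co4 in an agostic contact that is not drawn. The alkene starts turned across the bond from Co4 to H4 and has not fully lined up at the transition state. At the transition state the angle Co4-H4-C3 comes to 86°. C3-C5 is 1.43 Å at the transition state, against 1.41 Å at the start and 1.51 Å at the end. At the transition state Co4-C5 is 2.00 Å, at the end 1.94 Å. Co4-C1 is 1.83 Å at the start, 1.78 Å at the transition state and 1.77 Å at the end.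

A few notes for the margin. All three points were treated as singlets. Electronic energies hold no zero-point energy, while a hydrogen moves in this step. Forms with the ligands rearranged were not computed. No other reactive group of the molecule was examined.

Time to score the forecast. The guess for the barrier, 12.0 kcal/mol, ended up 1.8 kcal/mol too low. On end minus start the forecaster offered 3.0 kcal/mol, which is 5.3 kcal/mol too low. On C3-H4 in the transition state the forecaster gave 1.65 Å, which is 0.13 Å too long. For Co4-H4 at the saddle point the guess came to 1.54 Å, 0.02 Å too long. The calculation did not choose which carbon ends on cobalt; the drawing set it.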